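I start with the drawing, the whole step in one line: `CCC[NH2+:8][BH3-:4].C[C@H](C(F)F)[CH:5]=[O:9]>>CCC[NH:8][BH2:4].C[C@H](C(F)F)[CH2:5][OH:9]`.

I read the left side. N8 carries a propyl group, H8, one further hydrogen and B4. B4 carries H4 and two further hydrogens. N8 has a formal plus charge and B4 a formal minus charge. So the two hydrogens in play sit on neighbouring atoms.

Now the other partner. C5 is an aldehyde carbon. It bears one hydrogen and a double bond to O9. Next to C5 stands a stereocentre with a methyl group and a difluoromethyl group.

Then the right side. The former H8 now sits on O9. The former H4 now sits on C5. The two hydrogens start on different atoms and end on different atoms. So two bonds form: H8-O9 and H4-C5. Two bonds break: H8-N8 and B4-H4. C5-O9 drops to a single bond. N8 and B4 stay joined, and the formal charges are gone.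

As drawn, from left to right, this step is a transfer of two hydrogens from an amine borane to a carbonyl group.

I follow H8 and H4 along the path now. Unless something else is named, an energy here is an electronic energy at B3LYP-D3(BJ)/def2-SVP in the gas phase and a barrier is counted from the complex of the two partners. Charges are IAO charges and bond orders are Wiberg bond orders in the IAO basis.

I fix my eye on the two hydrogens, H8 and H4, each with its old partner and its new one. 25% of the way along the stretch of the path in which the bonds change, the electronic energy at B3LYP-D3(BJ)/def2-SVP in the gas phase lies 6.2 kcal/mol above the complex of the two partners; H8-O9 measures 1.64 Å (bond order 0.11), H4-C5 measures 1.79 Å (0.14), H8-N8 measures 1.04 Å (0.78), B4-H4 measures 1.25 Å (0.80).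

Now the top of the climb. Where does the transition state lie? The transition state is reached at 48% of the stretch of the path in which the bonds change. How high does it stand? I get a barrier of 8.9 kcal/mol in electronic energy above the complex of the two partners at B3LYP-D3(BJ)/def2-SVP in the gas phase. Beside it, the calculation puts a barrier of 12.4 kcal/mol in electronic energy above the complex of the two partners at ωB97M-V/def2-TZVP//B3LYP-D3(BJ)/def2-SVP in the gas phase.

How far have the bonds moved there? At the transition state the four forming and breaking bonds stand, on average, at 39% of their change in bond order; under 40% counts as early and over 60% as late, so it is early; the per cent of the stretch measures something else, the place on the way. At H4, how do B4-H4 and H4-C5 stand to each other? B4-H4 and H4-C5 are about equally far along at the transition state.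

The path runs in one stage. Do H8-N8 and H8-O9 change together, or one after the other? Along the path H8-O9 and H8-N8 change together. H8-O9 reaches half of its change at 54% of the stretch of the path in which the bonds change, and H8-N8 reaches half of its change at 55% of that stretch.

I go past the transition state and look at H8 and H4 again. 98% of the way along the stretch of the path in which the bonds change, the electronic energy at B3LYP-D3(BJ)/def2-SVP in the gas phase lies 9.9 kcal/mol below the complex of the two partners; H8-O9 measures 0.98 Å (bond order 0.79), H4-C5 measures 1.11 Å (0.89), H8-N8 measures 1.87 Å (0.08), B4-H4 measures 1.94 Å (0.06).

From the point at 98% of that stretch the energy has 9.0 kcal/mol yet to fall to the minimum at the product end of the path. The whole path carries a -18.9 kcal/mol reaction energy in electronic energy between the minima at the two ends of the path at B3LYP-D3(BJ)/def2-SVP in the gas phase.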